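`N#C[C:2]#[C:9][CH2:8][B:7]1OCCO1.C[CH:3]=[O:6]`

Start with the ring. The reacting atoms are C2, C9, C8, B7, O6 and C3, and at the transition state they form a ring of six, running through them in that sequence and closing from C3 back to C2.

The reaction as drawn, for my later self: `N#C[C:2]#[C:9][CH2:8][B:7]1OCCO1.C[CH:3]=[O:6]>>C[C@H:3]([C:2](C#N)=[C:9]=[CH2:8])[O:6][B:7]1OCCO1`.

The step drawn here, read from left to right, is a propargylboration of an aldehyde, in which the far end of the triple bond takes the carbonyl carbon over a ring of six.

Go through the left side atom by atom. In `N#C[C:2]#[C:9][CH2:8][B:7]1OCCO1` the cyano group stands on C2, C2 is triple-bonded to C9, C9 is bonded to the methylene carbon C8, and C8 carries B7. B7 belongs to a five-membered ring, with two oxygens and two carbons. The partner `C[CH:3]=[O:6]` is the aldehyde: its carbon C3 carries a methyl group and a hydrogen and is double-bonded to O6. On the right, `C[C@H:3]([C:2](C#N)=[C:9]=[CH2:8])[O:6][B:7]1OCCO1` has C9 double-bonded to both C2 and C8, C3 attached to C2, and O6 attached to both C3 and B7.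

Read off the drawing: C2-C3 is a new bond, B7-O6 is a new bond, and C8-B7 breaks. O6-C3 drops to a single bond, and C9-C8 rises to a double bond. So boron leaves C8 for O6, and C2 takes up C3.

Open for now: where the transition state lies, how high it stands, and in what sequence the bonds move.

Two conventions for the numbers. The bond orders are of Wiberg's kind, in the IAO basis. Also, energies are given in electronic energy at B3LYP-D3(BJ)/def2-SVP in the gas phase and a barrier is counted from the complex of the two partners, unless something else is named.

Do the two new bonds change together or one after the other? Along the path B7-O6 changes before C2-C3. Along the path the bonds change in one stage. Does the breaking of C8-B7 run with the making of C2-C3, or apart from it? Along the path C8-B7 and C2-C3 change together.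

Look at the pairs O6 and B7, C2 and C3, and then C8 and B7: at 49% of the stretch of the path in which the bonds change, the electronic energy at B3LYP-D3(BJ)/def2-SVP in the gas phase is 11.5 kcal/mol above the complex of the two partners, with C2-C3 at 2.63 Å (bond order 0.07), B7-O6 at 1.61 Å (0.61), C8-B7 at 1.69 Å (0.75).

Where does the transition state lie? The transition state comes at 67% of the stretch of the path in which the bonds change. The calculation puts the climb to that saddle point at a barrier of 15.2 kcal/mol in electronic energy above the complex of the two partners at B3LYP-D3(BJ)/def2-SVP in the gas phase. Right beside it stands a barrier of 17.7 kcal/mol in electronic energy above the complex of the two partners at ωB97M-V/def2-TZVP//B3LYP-D3(BJ)/def2-SVP in the gas phase.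

Which of the two new bonds has come further at that saddle point? At the transition state, C2-C3 is less advanced than B7-O6. How does B7-O6 stand against C8-B7 there? B7-O6 is further along than C8-B7 at the transition state. How far have the three drawn bonds moved by then, as a group? The three forming and breaking bonds have made 46% of their change in bond order at the transition state, on average: by that measure (under 40% early, over 60% late) it is central; where it lies on the way, in per cent of the stretch, is another measure.

Now C2 and C3 once more, with B7, O6 and C8 beside them: at 75% of the stretch of the path in which the bonds change, the electronic energy at B3LYP-D3(BJ)/def2-SVP in the gas phase is 12.9 kcal/mol above the complex of the two partners, with C2-C3 at 2.03 Å (bond order 0.48), B7-O6 at 1.45 Å (0.88), C8-B7 at 1.97 Å (0.39).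

The path goes on beyond the point at 75% of that stretch: the energy there is still 41.3 kcal/mol above the minimum at the product end of the path. The step has a -28.4 kcal/mol reaction energy in electronic energy between the minima at the two ends of the path at B3LYP-D3(BJ)/def2-SVP in the gas phase.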